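Here is the problem as it is set. Take the reaction `[H]/N=[C:2](\C[CH:5]=[O:4])[C:6](=O)[OH:3]>>[H]/N=[C:2]1\C[CH:5]1[OH:4].O=[C:6]=[O:3]`. You are asked how high the barrier above the reactant is, and what the four distances C2-C5, O4-H3, C6-C2 and O3-H3 are at the transition state. The saddle point and the energies are the RGD1 data set's: electronic energies at B3LYP-D3/TZVP in the gas phase, each side as the set optimised it, each molecule on its own. The set assigned the saddle point to this reaction with a trained classifier and reports no path followed from it at a DFT level. Bond orders (Wiberg, IAO basis) and IAO charges are ours, at B3LYP-D3(BJ)/def2-SVP on the set's geometries.

Begin with the drawn structures. What does the reactant hold? An imine carbon, C2, that bears a carboxylic acid group through C6 and, through one methylene group, an aldehyde group at C5. What do the products hold? Carbon dioxide and a three-membered ring with a hydroxyl group on C5. So you can list the changes. C2-C5 forms and O4-H3 forms. C6-C2 breaks and O3-H3 breaks. The reacting atoms form a ring of six atoms at the transition state.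

What would you guess without a computer? The forecaster reasoned that C2 takes on carbanion character that gets little stabilisation once carbon dioxide leaves. It reasoned that a small ring forming while several bonds change should make the climb costly. The forecaster thought the acid proton the most mobile particle, so H3 should sit mostly on O4 at the transition state. It pictured C2 and C5 as close in the reactant, and it expected that gap to be partly contracted at the transition state.

Now the geometry. The optimised saddle point has 1.97 Å for C2-C5 and 1.12 Å for O4-H3 and 2.22 Å for C6-C2 and 1.30 Å for O3-H3 at the transition state. On the ring-closing bond: the forecast of 2.00 Å for C2-C5 came out 0.03 Å too long, which counts as a hit. The forecast of 1.05 Å for O4-H3 came out 0.07 Å too short, which counts as a hit.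

How far has each bond come? In bond orders, C2-C5 has made 41% of its change in bond order, and O4-H3 has made 57% of its change in bond order. For the two breaking bonds, C6-C2 has made 63% of its change in bond order, and O3-H3 has made 58% of its change in bond order. The four forming and breaking bonds have made 55% of their change in bond order on average, and the transition state is central.

How high is the climb? The calculation finds a 72.7 kcal/mol barrier above the reactant. As for that energy, the blind forecast of 70.0 kcal/mol for the barrier came out 2.7 kcal/mol too low. Between the two sides you have a reaction energy of 24.3 kcal/mol. The way back has a reverse barrier of 48.5 kcal/mol above the separate products.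

Answer: a barrier of 72.7 kcal/mol above the reactant at B3LYP-D3/TZVP; C2-C5 at 1.97 Å and O4-H3 at 1.12 Å and C6-C2 at 2.22 Å and O3-H3 at 1.30 Å at the transition state.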